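A: Read the reactant `[CH2:1]=[CH:2][O:4][CH2:6]/[CH:8]=[CH:9]\Oc1ccccc1` as drawn. O4 links the vinyl group C2 and C1 to the methylene C6. C6 is joined to C8, and C8 is doubly bonded to C9, which carries a phenoxy group. C1 is an unsubstituted methylene end.

B: And the product `C=C[C@@H](CC=O)Oc1ccccc1`?

A: There C9 is bonded to C1, and it keeps its phenoxy group. C1-C9 forms and O4-C6 breaks. C2-O4 rises to a double bond and so does C6-C8. C1-C2 drops to a single bond and so does C8-C9. The aldehyde sits at C2 and O4, the new vinyl group at C8 and C6.

B: Six reacting atoms, then. What shape do they take at the transition state?

A: They form a ring of six atoms, a chair.

B: What would one say from the structures alone?

A: The forecaster reasoned that a pericyclic shift of this kind should pass through one cyclic transition state, with the two bond events coupled. It thought that the breaking of the carbon-oxygen bond would gain from the incipient carbonyl group. The forecaster argued that the phenoxy group on C9 would steady the positive character developing on the allyl part as that bond loosens. The forecaster concluded that the breaking bond would run ahead of the forming one. It reasoned that the same stabilisation should bring the barrier below that of a plain allyl vinyl ether. The forecaster judged that the reaction would be mildly exothermic, so the transition state should sit midway.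

B: Then to the calculation. Conventions?

A: For the energies, the level is B3LYP-D3(BJ)/def2-SVP in the gas phase and the energies are given in electronic energy, unless something else is named; a barrier is counted from the minimum at the reactant end of the path. On the bonds, charges are IAO charges and bond orders are Wiberg bond orders in the IAO basis.

B: Walk the path from the reactant end. Where do the two sigma bonds stand on the way to the top?

A: Look at the oxygen-methylene link and at the gap between the two carbon ends: at 26% of the stretch of the path in which the bonds change the electronic energy at B3LYP-D3(BJ)/def2-SVP in the gas phase is 23.9 kcal/mol above the minimum at the reactant end of the path, with C1-C9 at 2.55 Å (bond order 0.15), O4-C6 at 1.83 Å (0.57).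

B: Where is the top itself?

A: In the calculation the transition state comes at 40% of the stretch of the path in which the bonds change. On its character: the blind forecast that the transition state would be central holds: judged by how far the bond changes have come, the transition state is central.

B: How high is it?

A: The path's own summit is a 26.2 kcal/mol barrier in electronic energy above the minimum at the reactant end of the path at B3LYP-D3(BJ)/def2-SVP in the gas phase. A second level on the same geometry gives a 32.1 kcal/mol barrier in electronic energy above the minimum at the reactant end of the path at ωB97M-V/def2-TZVP//B3LYP-D3(BJ)/def2-SVP in the gas phase.

B: And against the blind number?

A: The blind forecast of 27.0 kcal/mol for the barrier in electronic energy above the minimum at the reactant end of the path at B3LYP-D3(BJ)/def2-SVP in the gas phase was 0.8 kcal/mol too high, which counts as a hit.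

B: Which of the two sigma bonds moves when?

A: Two markers along the path: O4-C6 reaches half of its change at 33% of the stretch of the path in which the bonds change, and C1-C9 reaches half of its change at 58% of that stretch. Turning to the sequence, the blind forecast that O4-C6 would change before C1-C9 along the path holds: along the path C1-C9 lags behind O4-C6.

B: Any halt between them?

A: As to the form of the path, the forecast that the path would run in one stage holds: the path has a single stage.

B: Finish at the product end. What do the new carbon-carbon link and the departed oxygen show there?

A: Close to the end of the stretch, at 99% of the stretch of the path in which the bonds change the electronic energy at B3LYP-D3(BJ)/def2-SVP in the gas phase is 2.2 kcal/mol below the minimum at the reactant end of the path, with C1-C9 at 1.65 Å (bond order 0.90), O4-C6 at 2.50 Å (0.03).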